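`C/[N:7]=[CH:1]/[CH:9]=[C:3]=N`

Let us start with the bonds. Two new bonds have to be made: C1-C3 forms, and C9-N7 forms. No bond of the chain is broken outright. We write the reactant as `C/[N:7]=[CH:1]/[CH:9]=[C:3]=N` and the product as `C[N:7]1[CH:9]2[C:3](=N)[CH:1]12`, and we read the labels along the chain. N7 carries a methyl group and is drawn double-bonded to C1. C1 is joined to C9, and C9 is drawn double-bonded to C3, which in turn bears the terminal imine nitrogen through a second double bond. So the chain runs N7, C1, C9, C3.

Now we close it up. C1 and C3 are both neighbours of C9, so the new bond C1-C3 makes a three-membered carbon ring. N7 and C9 are both neighbours of C1, so the new bond C9-N7 makes a three-membered ring with one nitrogen. The two small rings share the edge between C1 and C9, and the product is a bicycle of four ring atoms with the imine group left outside on C3. Along the way C1-N7 drops to a single bond, and C9-C3 drops to a single bond as well.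

What do we want to know? How high is the saddle point above the open chain, and where does the bicyclic product lie against it? And, the real subject for today, how far does the answer differ once we put other levels on the same optimised structures?

We need a convention for that: what follows is electronic energy at B3LYP-D3(BJ)/def2-SVP in the gas phase wherever nothing else is named, with each barrier counted from the minimum at the reactant end of the path. For the geometry's own level we write on the board a barrier in electronic energy above the minimum at the reactant end of the path at B3LYP-D3(BJ)/def2-SVP in the gas phase that comes to 78.6 kcal/mol. For the product the same treatment yields a 53.3 kcal/mol reaction energy in electronic energy between the minima at the two ends of the path at B3LYP-D3(BJ)/def2-SVP in the gas phase.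

We begin the tour by taking away the dispersion term, which leaves a barrier in electronic energy above the minimum at the reactant end of the path at B3LYP/def2-SVP//B3LYP-D3(BJ)/def2-SVP in the gas phase that comes to 79.2 kcal/mol. On that correction, at B3LYP-D3(BJ)/def2-SVP, in electronic energy, the D3(BJ) dispersion term moves the barrier, counted from the minimum at the reactant end of the path, by 0.6 kcal/mol, which counts as about the same. The product here comes with a 53.7 kcal/mol reaction energy in electronic energy between the minima at the two ends of the path at B3LYP/def2-SVP//B3LYP-D3(BJ)/def2-SVP in the gas phase.

Next on the board is a barrier in electronic energy above the minimum at the reactant end of the path at M06-2X/def2-TZVP//B3LYP-D3(BJ)/def2-SVP in the gas phase that comes to 78.0 kcal/mol. Set against our starting level, in electronic energy in the gas phase, the change from B3LYP-D3(BJ)/def2-SVP to M06-2X/def2-TZVP//B3LYP-D3(BJ)/def2-SVP moves the barrier, counted from the minimum at the reactant end of the path, by 0.6 kcal/mol, which counts as about the same. The accompanying entry for the bicycle is a 45.1 kcal/mol reaction energy in electronic energy between the minima at the two ends of the path at M06-2X/def2-TZVP//B3LYP-D3(BJ)/def2-SVP in the gas phase.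

The fourth line of the board holds a barrier in electronic energy above the minimum at the reactant end of the path at ωB97M-V/def2-TZVP//B3LYP-D3(BJ)/def2-SVP in the gas phase that comes to 78.7 kcal/mol. For the product we note a 48.0 kcal/mol reaction energy in electronic energy between the minima at the two ends of the path at ωB97M-V/def2-TZVP//B3LYP-D3(BJ)/def2-SVP in the gas phase. As for the shift, in electronic energy in the gas phase, the change from B3LYP-D3(BJ)/def2-SVP to ωB97M-V/def2-TZVP//B3LYP-D3(BJ)/def2-SVP moves the barrier, counted from the minimum at the reactant end of the path, by 0.1 kcal/mol, which counts as about the same.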